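Start with the drawing and with the groups at the reacting atoms: `C[Si](C)(C)C[C@@H:1]([C:8](C)=[O:5])[SiH3:3]>>C[Si](C)(C)C/[CH:1]=[C:8](\C)[O:5][SiH3:3]`. The step drawn here, read from left to right, is a 1,3-shift of a silyl group from carbon to oxygen.

What do you find at C1 on the left? C1 carries one hydrogen, the silyl group through Si3, the carbonyl carbon C8, and a methylene group that bears a trimethylsilyl group. Those are four different partners, and the drawing gives C1 as a stereocentre. And at C8? C8 carries a methyl group and is double-bonded to O5. You are looking at a ketone with a silyl group on the carbon beside its carbonyl, and Si3 has three hydrogens besides C1. What stands on the right? A silyl enol ether, in which O5 is singly bonded to both C8 and Si3. Which bond is new on the product side? Si3-O5 forms. Which bond is gone? Si3-C1 breaks. What happens between the carbons and the oxygen? C1-C8 rises to a double bond, and C8-O5 drops to a single bond. On the right, C1 has three partners, and it is no stereocentre there.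

Both levels are run on one set of geometries, from B3LYP-D3(BJ)/def2-SVP; the energies are electronic, in the gas phase; each reaction energy is taken between the reactant and the product, each at its lowest located minimum. For this step the calculation gives a reaction energy of -6.8 kcal/mol at B3LYP-D3(BJ)/def2-SVP and of -9.9 kcal/mol at B3LYP-D3(BJ)/def2-TZVP, a shift of -3.1 kcal/mol. For this class (203 counted steps), the median shift is -2.5 kcal/mol, with eight of ten between -3.3 kcal/mol and -1.8 kcal/mol; this step, one of those counted, lies inside that span. On a further step of the class, the class's rule gives that step's reaction energy at B3LYP-D3(BJ)/def2-TZVP as the one at B3LYP-D3(BJ)/def2-SVP less 2.5 kcal/mol, usually to within 0.8 kcal/mol (how far that span reaches from its median); what the margin covers is the shift's spread among the counted steps, not the error of either level. For this step the rule yields -6.8 kcal/mol less 2.5 kcal/mol, that is -9.3 kcal/mol; at B3LYP-D3(BJ)/def2-TZVP the calculation gives -9.9 kcal/mol, a gap of 0.6 kcal/mol, inside the margin.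

How often such an estimate holds was counted on some computed cases of the class; for further cases it may hold less often.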